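How high is the barrier of this step, and how far does that figure differ from one calculation to another?

Take the reaction as drawn and look first at the groups on the atoms that take part: `C[C:3]#[N+:7][CH2-:4].C[C:8]1=[CH:2]C1>>C[C:3]1=[N:7][CH2:4][C@:8]2(C)C[C@H:2]12`. On the left stands a nitrile ylide. Its C3 carries a methyl group and a triple bond to N7, which bears the formal plus charge, and N7 is joined to C4, a methylene end with the formal minus charge. The other molecule is methylcyclopropene, a three-membered ring with a double bond between C8 and C2. C8 carries a methyl group, C2 carries a single hydrogen, and the third ring atom is a methylene carbon joined to both of them.

Now read across the arrow, atom by atom. In the product C3 is bonded to C2 and C4 is bonded to C8, so the two carbon ends of the ylide span the double bond of the small ring. C3-C2 forms, C4-C8 forms, and C2-C8 drops to a single bond. The link between C3 and N7 is drawn triple on the left and double on the right. C3 keeps its methyl group, C2 keeps its hydrogen, and C8 ends up with four carbon neighbours: its methyl group, C2, C4 and the ring methylene. The product holds a five-membered ring made of C3, N7, C4, C8 and C2, and this ring shares an edge with the three-membered ring.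

How high, then, is the saddle point between these two sides?

Energies are electronic, at B3LYP-D3(BJ)/def2-SVP; the barrier is counted from the complex of the two partners; each number in a solvent rests on single points at the gas-phase geometries and is set against the gas phase; 0.5 kcal/mol or less counts as about the same. For this addition the calculation finds a barrier of 5.8 kcal/mol in the gas phase. With the conductor-like model, acetonitrile raises the barrier by 0.7 kcal/mol; toluene raises it by 0.3 kcal/mol: the second counts as about the same as in the gas phase. With SMD, acetonitrile raises the barrier by 0.8 kcal/mol; toluene raises it by 0.7 kcal/mol. The conductor-like model and SMD lie within 0.5 kcal/mol of each other in the barrier, for each solvent. By charge is meant the IAO charge. The labelled atoms are C3, N7 and C4 of the ylide and C8 and C2 of the small ring, and at them C3-C2 and C4-C8 form while C2-C8 drops to a single bond. The labelled atoms bear about as much charge, whatever its sign, at the transition state as at the reactant end of the path. In every 100 steps computed alike whose labelled atoms bear about as much charge, signs aside, at the transition state, acetonitrile in the conductor-like model lowers the barrier in 51, raises it in 16 and leaves it about the same in 33: this step belongs to the 16 with the higher barrier; in SMD acetonitrile raises this step's barrier.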